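`[CH2:5]=[N+:2]=[N-:3].COc1ccc(S(=O)(=O)[C:1]#[N:4])cc1`

Notes on this step, for later. Five atoms make up the ring in which the bonds change: C1, N4, N3, N2 and C5, in that order around the ring. Three of them come from one partner and two from the other. The reaction as drawn: `[CH2:5]=[N+:2]=[N-:3].COc1ccc(S(=O)(=O)[C:1]#[N:4])cc1>>COc1ccc(S(=O)(=O)[C:1]2=[N:4][N:3]=[N:2][CH2:5]2)cc1`. The step drawn here, read from left to right, is a 1,3-dipolar cycloaddition of a diazo compound to a nitrile.

Taking the left side apart: in `[CH2:5]=[N+:2]=[N-:3]` the chain runs C5, N2, N3. C5 is a methylene end with two hydrogens, double-bonded to N2, which carries the formal plus charge. N2 is double-bonded to N3, which carries the formal minus charge. In `COc1ccc(S(=O)(=O)[C:1]#[N:4])cc1` C1 is bonded to the sulfonyl sulfur and to N4, and C1-N4 is drawn as a triple bond. The sulfonyl group also carries a benzene ring with a methoxy group para to the sulfur, and none of those atoms has a label.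

On the right, `COc1ccc(S(=O)(=O)[C:1]2=[N:4][N:3]=[N:2][CH2:5]2)cc1` has a closed five-membered ring, and the formal charges of the left side are gone. C5 is now a ring methylene between N2 and C1, and C1 still holds the sulfonyl group. C5-C1 and N3-N4 are the two bonds that form, so the two ends of the three-atom chain, C5 and N3, meet C1 and N4. C5-N2 drops to a single bond. C1-N4 is drawn double in the ring, where it was triple on the left.

For what comes next, the level is B3LYP-D3(BJ)/def2-SVP in the gas phase and the energies are given in electronic energy, unless something else is named; a barrier is counted from the complex of the two partners. On the bond side, bond orders are Wiberg bond orders in the IAO basis.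

Watch C5 with C1 and N3 with N4: 25% into the stretch of the path in which the bonds change, the electronic energy at B3LYP-D3(BJ)/def2-SVP in the gas phase stands at 7.3 kcal/mol above the complex of the two partners; C5-C1 is 2.09 Å long (bond order 0.32), N3-N4 is 2.62 Å long (0.14).

Where does the transition state lie on this stretch? The transition state lies at 31% of the stretch of the path in which the bonds change. How high is that point? The step comes with a barrier in electronic energy above the complex of the two partners at B3LYP-D3(BJ)/def2-SVP in the gas phase that comes to 7.9 kcal/mol. Beside it stands a barrier in electronic energy above the complex of the two partners at ωB97M-V/def2-TZVP//B3LYP-D3(BJ)/def2-SVP in the gas phase that comes to 10.6 kcal/mol.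

Which of C5-C1 and N3-N4 has come further at the transition state? C5-C1 is further along than N3-N4 at the transition state. And how far have the bond changes come there, taken over all of them? Judged by how far the bond changes have come at the transition state, 29% on average (under 40% early, over 60% late), the transition state is early; the per cent of the stretch says where it lies on the way, which is another measure.

Do the two new bonds change together or one after the other? Along the path N3-N4 lags behind C5-C1. Where along the stretch does each of them reach its midpoint? C5-C1 is half changed at 36% of the stretch of the path in which the bonds change, and N3-N4 is half changed at 67% of that stretch. The path has a single stage.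

Once again, watch C5 with C1 and N3 with N4: 97% into the stretch of the path in which the bonds change, the electronic energy at B3LYP-D3(BJ)/def2-SVP in the gas phase stands at 11.0 kcal/mol below the complex of the two partners; C5-C1 is 1.51 Å long (bond order 0.98), N3-N4 is 1.61 Å long (0.87). At 97% of that stretch the path is not yet at its end: the energy there lies 4.1 kcal/mol above the minimum at the product end of the path. The calculation gives a -15.1 kcal/mol reaction energy in electronic energy between the minima at the two ends of the path at B3LYP-D3(BJ)/def2-SVP in the gas phase.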